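Every bond, every ring and every substituent stays the same on both sides of this step, and start and end share one drawing: `Cc1c2[c:2]([n:4](-[c:1]3[cH:7]ccc[c:8]3[Cl:9])[n:6]1)[CH2:5]C(C)(C)CC2=O`. No bond forms or breaks: this is a rotation around the bond linking two aromatic rings, through the plane. You asked what it takes for the benzene ring to swing past the pyrazole, and the answer begins with a look at the atoms around the moving bond. The geometries and energies were computed with OrbMol v2 (a neural network potential). The moving part is N4-C1, the single bond that joins the benzene ring to the five-membered pyrazole. That pyrazole shares an edge with a six-membered ketone ring, carries a methyl group of its own, and has a pair of methyl groups on one carbon of the ketone ring. Around N4-C1, N6 is bare, C2 belongs to a fused ring, C7 bears a hydrogen and C8 bears a chlorine. Going through the plane brings C2 past C7 and N6 past C8.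

The forecaster studied the drawing and judged that the benzene ring stood well out of the pyrazole plane, with the methylene on C2 pushing against one ortho position and Cl9 too large to sit near either flank. Some conjugation across N4-C1 seemed to resist a full right angle, though only weakly. The forecaster took this passage as the easier of the two flat forms, since H7 met the methylene on C2 while Cl9 met only the lone pair of N6. Two penalties remained in that reckoning: H7 pressed against H5, and Cl9 crowded N6, forcing two electron-rich atoms together. Splayed bond angles, slight ring puckering, regained conjugation and a flex of the saturated ring that carried H5 out of the plane all seemed likely to relieve part of this. Adding these up, the forecaster settled on a moderate barrier.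

Here is what the calculation found. The potential was trained to match ωB97M-V in def2-TZVPD. Take the geometry first, read at each point along the path. At the start the angle between the two ring planes is about 70°, at the transition state 7°, at the end about 65°. For the twist at the start the guess, 70°, equals what was computed. The torsion angle C2-N4-C1-C8 measures 171° at the transition state. N4-C1 is 1.42 Å at the start, 1.43 Å at the saddle and 1.42 Å at the end, and the angle N4-C1-C7 is 119° at all three points. At the saddle point, where C2 meets C7, H5···H7 is down to 1.82 Å. Where N6 passes C8, the nearest approach is N6···Cl9 at 2.82 Å.

How much energy does the passage cost? Numbers mean gas-phase electronic energy, counted from the first minimum, save where noted. The path runs through a saddle point 12.8 kcal/mol above the start in electronic energy, and the computation gives a free energy barrier of 13.8 kcal/mol at 298 K (low modes after Grimme). The path started from a single initial conformer. End minus start is 0.1 kcal/mol in electronic energy, too little to call one the lower. In free energy at 298 K the end lies at 0.0 kcal/mol against the start. The forecast of 8.0 kcal/mol for the barrier in electronic energy proved 4.8 kcal/mol too low. A second flat form, C2 beside C8, was left out.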